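How high is the barrier for this ring? Start with the drawing: `c12cccc(c2nccc1)Oc1n[c:4]([n:6]c(Nc2ccc(C#N)c(c2)C(F)(F)F)n1)[N:8]1[CH2:9][C@@H:5]([CH3:10])[CH2:7][C@H:3]([CH3:2])[CH2:1]1`. The moving part is the saturated ring running N8, C1, C3, C7, C5, C9, with N8 bonded to C4 of the triazine and methyl groups on C3 and C5. The motion is a piperidine ring leaving its chair. The triazine also carries a quinoline ether and an aryl amine bearing a cyano group and a trifluoromethyl group. The source of both geometries and energies is OrbMol v2, which is a neural network potential. In the chair, C10 on C5 is equatorial and C2 on C3 is axial.

The forecaster read N8 as tied into the electron-poor triazine, nearly flat and without an axial substituent, which made the ring a little softer around that atom. The amidine-like plane still resisted twisting, and C1 and C9 stayed pressed against the triazine nitrogens, so only a small penalty was charged as the ring puckered. C2 was judged to pay a reduced cost in the chair, with one true contact to an axial hydrogen on C5 and an empty position at N8. Moving to the twist-boat was thought to let C2 swing towards a pseudo-equatorial position while C10 stayed comfortable, so the end point was placed below the usual gap between a chair and a twist form. The passage over the top was pictured as half-chair-like, with eclipsing around C3-C7-C5. The methyl groups added a little eclipsing, but the strained start and the flat nitrogen offset it, which put the barrier slightly under that of the parent carbocycle. The quinoline ether and the cyanoaryl amine were written off as spectators.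

Now for the calculation. Energies are gas-phase electronic energy, measured from the starting minimum. The ring climbs an 8.9 kcal/mol barrier. The path was followed from a single starting conformer. The guess of 9.5 kcal/mol for the barrier ended up 0.6 kcal/mol too high. Counted from the start, the final form is 7.2 kcal/mol higher. For the end minus the start the guess stood at 4.0 kcal/mol, 3.2 kcal/mol too low. The two minima are a chair and a twist-boat. The profile also carries 1.7 kcal/mol for the reverse step. Next come the geometry readings. At the top the ring's puckering amplitude comes to 0.60 Å; it is 0.56 Å in the chair and 0.75 Å in the twist-boat. The sum of the three bond angles at N8 reads 360° at the top, against about 360° in the chair and about 360° in the twist-boat. The twist about N8-C4 (zero when flat) is about 5° at the top. The potential approximates ωB97M-V with def2-TZVPD. A chair with an axial group need not be the lower of the ring's two chairs. This is the first leg of a ring inversion; the way on to the other chair was not computed.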